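`C/[N:9]=[N+:6](\C)[N-:1]c1ccc(F)cc1.Br[C:3]#[CH:7]`

The ring of reacting atoms at the saddle point has five members, N9, N6, N1, C3 and C7, and all five can be picked out in the reaction as drawn: `C/[N:9]=[N+:6](\C)[N-:1]c1ccc(F)cc1.Br[C:3]#[CH:7]>>C[N:9]1[N:6](C)[N:1](c2ccc(F)cc2)[C:3](Br)=[CH:7]1`. The step drawn here, read from left to right, is a 1,3-dipolar cycloaddition of an azimine to an alkyne.

What is the azimine? It is a chain of three nitrogens, N9, N6 and N1. N9 carries a methyl group and is doubly bonded to N6. N6 carries a methyl group of its own and a formal positive charge. N1 carries a formal negative charge and a phenyl ring, and that ring bears fluorine at its para position.

What is the alkyne? It has two carbons, C3 and C7, joined by a triple bond. C3 bears bromine and C7 bears hydrogen.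

Which bonds form? There are two. N9-C7 is a new bond between the two atoms that carry the methyl group and the hydrogen. N1-C3 is a new bond between the two atoms that carry the aryl group and the bromine. Each end of the nitrogen chain thus joins one carbon of the alkyne, and a ring closes.

What happens to the bonds already present? N9-N6 drops to a single bond. C7-C3 is drawn triple in the alkyne and double in the product. N6-N1 is drawn single on both sides of the arrow. No bond breaks as drawn.

What does the product carry? Its ring runs N9, N6, N1, C3, C7 and back to N9, and it bears no formal charge as drawn. Each of the three nitrogens keeps its substituent: methyl groups on N9 and N6, the fluorinated aryl group on N1. Bromine stays on C3 and hydrogen on C7. The aryl group and the bromine thus sit on neighbouring ring atoms, and so do the methyl group of N9 and the hydrogen of C7.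

How much of N9-C7 and N1-C3 has been made at the saddle point, and where does that stand among the steps of this class?

At B3LYP-D3(BJ)/def2-SVP in the gas phase: electronic energies, counted from the complex of the two partners; a bond's progress is the share made of its change in Wiberg bond order between the path's two ends. 17.3 kcal/mol is the barrier, -46.0 kcal/mol the reaction energy. At the saddle point N9-C7 measures 2.03 Å (bond order 0.39) and N1-C3 measures 2.33 Å (bond order 0.25).

29%: so far, on the mean, the two forming bonds have come at the saddle point; over 158 steps of the class, computed alike, the median is 30%, and the middle eight tenths run from 28% to 32%: this step lies at the lower edge of that span, within a point of its end. Halved at the median of their reaction energies, -51.5 kcal/mol, these steps show a median of 29% at the saddle points of the more downhill half and of 30% in the other half: within a point of each other: in this class the two halves do not part; this step is of the less downhill half. Beside two other classes computed alike, from the most downhill on, each with its median reaction energy and the median of how far the bonds have come at its saddle points: this step's own class, 158 steps: -51.5 kcal/mol, 30%; 68 steps of the kind a [2+2] cycloaddition of two ketenes to a cyclobutane-1,3-dione: -27.8 kcal/mol, 39%; 73 steps of the kind a 1,5-shift of an acyl group between the two oxygens of an enol ester of a 1,3-dicarbonyl compound: +0.3 kcal/mol, 50%. Within 2 points of the median of this step's class: there lie eight of ten or more of its steps, and so much a next step of the class has to allow for.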